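Start with what sits on the reacting atoms. In the hydrogen member, `C=[C:7]=[N:1][CH:9]=[C:3](C)C`, a four-atom chain runs from C7 through N1 and C9 to C3. C7 is the middle carbon of a cumulated unit: it carries a double bond to a terminal methylene group on one side and a double bond to N1 on the other. N1 is joined by a single bond to C9, and C9 is joined by a double bond to C3, which bears two methyl groups. That pair of methyl groups is there in all four members, and so is the methylene end on C7.

The reaction is the same throughout, written for the hydrogen member as `C=[C:7]=[N:1][CH:9]=[C:3](C)C>>C=[C:7]1[N:1]=[CH:9][C:3]1(C)C`. One bond forms: C3-C7 closes. The reacting atoms form a ring of four atoms at the transition state. As drawn, the bond C3-C9 drops to a single bond, C9-N1 rises to a double bond, and C7-N1 drops to a single bond. The product `C=[C:7]1[N:1]=[CH:9][C:3]1(C)C` keeps the methylene group outside the ring, and C3 ends up as a carbon with four carbon neighbours.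

What varies is the group on C9, the atom between N1 and C3. C9 takes no part in the new bond itself, but it is directly joined to C3, the carbon that does. In the methyl member, `C=[C:7]=[N:1][C:9](C)=[C:3](C)C`, the group on C9 is joined through carbon. In the hydroxy member, `C=[C:7]=[N:1][C:9](O)=[C:3](C)C`, it is joined through oxygen, and in the amino member, `C=[C:7]=[N:1][C:9](N)=[C:3](C)C`, through nitrogen. Two members thus have an atom with a lone pair next to C9, and two do not. In the products `C=[C:7]1[N:1]=[C:9](O)[C:3]1(C)C` and `C=[C:7]1[N:1]=[C:9](N)[C:3]1(C)C` that atom stands on the carbon of the new double bond to N1.

Before any number, here is what one would expect from the structures alone. The forecaster pictured C7 as the electron-poor end of the chain and C3 as the nucleophilic end. It reasoned that whatever pushes electron density toward C3 should make the closure easier, and that the same should apply to whatever helps C9 take on its new double bond to nitrogen. The amino group was thought to be the strongest donor, and its conjugation with the new double bond in the product was expected to help as well. The forecaster judged that the hydroxy group would do the same more weakly, since oxygen should give up its lone pair less willingly. The methyl group was expected to donate only mildly, and the forecaster thought that its closeness to the two methyl groups on C3 would roughly cancel that help. Hydrogen was expected to give nothing, so the forecaster expected its climb to be the hardest, with methyl slightly under it.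

Now the energies need a convention: the level is ωB97M-V/def2-TZVP//B3LYP-D3(BJ)/def2-SVP in the gas phase and the energies are given in electronic energy, unless something else is named; a barrier is counted from the minimum at the reactant end of the path. On the order of the four members, the blind forecast that the barriers would rise in the order the amino member, the hydroxy member, the methyl member and the hydrogen member holds: in rising order of the barrier in electronic energy above the minimum at the reactant end of the path at ωB97M-V/def2-TZVP//B3LYP-D3(BJ)/def2-SVP in the gas phase: the amino member, 28.8 kcal/mol; the hydroxy member, 31.2 kcal/mol; the methyl member, 36.4 kcal/mol; the hydrogen member, 40.7 kcal/mol. At this level, though, the methyl member's barrier lies further below the hydrogen member's than the forecaster expected. Across the series the computed values span a range of 11.9 kcal/mol between the lowest and the highest value of the barrier in electronic energy above the minimum at the reactant end of the path at ωB97M-V/def2-TZVP//B3LYP-D3(BJ)/def2-SVP in the gas phase in the series.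

Which other quantity changes from member to member? Take the energy of the ring closure itself. The four values stand in rising order of the reaction energy in electronic energy between the minima at the two ends of the path at ωB97M-V/def2-TZVP//B3LYP-D3(BJ)/def2-SVP in the gas phase: the amino member, -15.4 kcal/mol; the hydroxy member, -12.5 kcal/mol; the methyl member, -7.2 kcal/mol; the hydrogen member, -0.5 kcal/mol. Does the reaction energy go along with the barrier here?

Among the four members, the reaction energy between the minima at the two ends of the path rises with the barrier in electronic energy above the minimum at the reactant end of the path at ωB97M-V/def2-TZVP//B3LYP-D3(BJ)/def2-SVP in the gas phase.

Next come the atoms of the new bond at the saddle point, and for those a second convention is needed: by bond order is meant the Wiberg bond order in the IAO basis, by charge the IAO charge, at B3LYP-D3(BJ)/def2-SVP. For the carbon that bears the two methyl groups, the members stand in rising order of the charge on C3 at the transition state: the amino member, -0.08 e, and the hydroxy member, -0.08 e, about the same; the methyl member, -0.02 e, and the hydrogen member, -0.01 e, about the same. Its partner in the new bond appears as C7 with a charge of 0.17 e at the transition state of the hydrogen member and as C7 with a charge of 0.18 e at the transition state of the methyl member. With a heteroatom on C9, the optimised structures show C7 with a charge of 0.20 e at the transition state of the hydroxy member and C7 with a charge of 0.20 e at the transition state of the amino member.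

How far has the new bond come at that point? Without a heteroatom on C9, C3-C7 stands at 45% of its change in bond order at the transition state of the hydrogen member, and C3-C7 stands at 45% of its change in bond order at the transition state of the methyl member. For the oxygen-bearing chain, C3-C7 stands at 41% of its change in bond order at the transition state of the hydroxy member, and the transition state of the hydroxy member is central. For the nitrogen-bearing chain, C3-C7 stands at 40% of its change in bond order at the transition state of the amino member, and the transition state of the amino member is early.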